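What happens to the atoms and bonds in the step `CC[N+:1](=[CH2:7])[C-:2](C#N)[C:3](C1CCC1)=[O:8]>>CC[N:1]1[CH2:7][O:8][C:3](C2CCC2)=[C:2]1C#N`?

As drawn, from left to right, this step is a ring closure of an acyl azomethine ylide to a 4-oxazoline.

In the reactant, N1 carries the ethyl group and a formal positive charge, and a double bond joins it to C7, a methylene end. C2, next to N1, carries the cyano group and a formal negative charge. C3, next to C2, carries the cyclobutyl group and a double bond to O8, the oxygen of a carbonyl group. These atoms make up an open chain running from C7 to O8, and the molecule is neutral overall.

The product is a neutral molecule with a five-membered ring and no formal charges. The new bond is C7-O8, which joins the methylene end to the carbonyl oxygen and closes that ring. Nothing breaks outright as drawn. N1-C7 drops to a single bond, and C3-O8 drops to a single bond. C2-C3, single in the reactant, rises to a double bond inside the ring. The carbonyl group is gone, and O8 is now a ring oxygen with two single bonds. The formal charges on N1 and C2 have no counterpart in the product.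

The two reaction energies told here are taken between the reactant and the product, each at its lowest located minimum, as the product side's energy less the reactant side's; a single level serves throughout, B3LYP-D3(BJ)/def2-SVP in the gas phase, for geometries and harmonic frequencies too; throughout this class one molecule becomes another; 298.15 K, every species an ideal gas at 1 atm; the entropy term means minus the temperature times the entropy of the product side less that of the reactant side, so lost entropy shows as a plus.

This step has an electronic reaction energy of -2.7 kcal/mol; in free energy it stands at -1.1 kcal/mol: a correction of +1.6 kcal/mol.

The entropy term, taken alone, is +0.8 kcal/mol: the number of molecules does not change, so translation stays and most of rotation too; what is left of the correction, +0.8 kcal/mol, is zero-point energy and thermal enthalpy.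

Whatever the class, over 17,607 computed steps in which one molecule becomes another, the largest with 26 non-hydrogen atoms, +0.1 kcal/mol is the median correction, and from -1.6 kcal/mol to +3.1 kcal/mol lie four in five; so the rule by the count of molecules reads, for a step of no known class: its electronic reaction energy unchanged, with 3.0 kcal/mol as the margin.

Counting this class alone, 55 steps give a median correction of +1.3 kcal/mol, four in five between +0.8 kcal/mol and +1.8 kcal/mol; the step told here stands inside that range.

With the class known, add 1.3 kcal/mol to a further step's electronic reaction energy to get the one in free energy, with a margin of 0.5 kcal/mol, that range's farthest reach from its median, which covers at least four in five of the counted steps; a margin here is on the correction alone, not on the reaction energy's own accuracy.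

Here the rule by the count of molecules leaves -2.7 kcal/mol as it stands, and the calculation gives -1.1 kcal/mol: a gap of 1.6 kcal/mol, inside that rule's margin of 3.0 kcal/mol.

The class's rule yields -2.7 kcal/mol plus 1.3 kcal/mol, that is -1.4 kcal/mol, and leaves 0.3 kcal/mol to the computed -1.1 kcal/mol: inside the class's margin of 0.5 kcal/mol; of the two the class's rule lands nearer.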